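Start from the drawing: `N#Cc1c[c:4](=[O:3])[nH:2]cn1.[OH2:7]>>N#Cc1c[c:4]([OH:3])[n:2]cn1.[OH2:7]`. C4 is a ring carbon that carries O3 as a carbonyl oxygen, and N2, its ring neighbour on one side, carries H2. The ring has six atoms, two of them nitrogen. On the far side of N2, one carbon away, stands the second ring nitrogen. C4 has a ring carbon bearing one hydrogen on its other side, and the next ring carbon along carries the cyano group. As drawn, from left to right, this step is a tautomerisation by a 1,3-proton shift over one relay molecule. Partner A is `N#Cc1c[c:4](=[O:3])[nH:2]cn1`, which bears N2, O3, C4 and H2, and partner B is `[OH2:7]`, which bears O7 and H7.

Bookkeeping: H2 leaves N2 and ends on O7, while H7 leaves O7 and ends on O3. Two bonds form, H2-O7 and O3-H7, and two break, H2-N2 and O7-H7. C4-O3 drops to a single bond, and O3 ends as a hydroxyl oxygen on C4. N2 ends as a ring nitrogen with no hydrogen on it. Partner B comes out as the same molecule with one hydrogen swapped for another.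

Open points for later me. Is there an intermediate, with one hydrogen moved and the other still waiting? How far has each bond come at the saddle point? Which partner gives electrons? What does the bending cost, and how high is the step?

On the intermediate: the path runs in one stage. The optimised saddle point has lengths of 1.11 Å for H2-O7 and 1.41 Å for O3-H7 and 1.46 Å for H2-N2 and 1.09 Å for O7-H7 at the transition state. For scale, the two breaking bonds start with H2-N2 measuring 1.03 Å at the reactant end of the path and O7-H7 measuring 0.98 Å. The two forming bonds finish with H2-O7 measuring 0.98 Å at the product end of the path and O3-H7 measuring 1.00 Å.

Lengths alone make a poor ruler across different atom pairs, so on to bond orders. For the record, the bond orders are of Wiberg's kind, in the IAO basis and the charges are IAO charges. Now the hydrogen that starts on the ring: H2-N2 has made 64% of its change in bond order at the transition state, and H2-O7 has made 64% of its change in bond order. Then the hydrogen that starts on partner B: O7-H7 has made 35% of its change in bond order, and O3-H7 has made 34% of its change in bond order. Across the two transfers, H2-N2 is further along than O3-H7 at the transition state. Each hydrogen's own pair of bonds goes as one: along the path H2-O7 and H2-N2 change together, and along the path O3-H7 and O7-H7 change together. Over all four, on average the four forming and breaking bonds stand at 49% of their change in bond order at the transition state, and this is a central transition state.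

Which way do the electrons go? Here partner B has given up 0.18 e of charge at the transition state, and partner A has taken up 0.18 e of charge at the transition state. The oxygen of partner B has -0.74 e on O7 at the reactant end of the path, and then -0.58 e on O7 at the transition state.

Energies now. Convention: what follows is free energy (low modes after Grimme, 1 M) at B3LYP-D3(BJ)/ma-def2-SVP (with p functions on hydrogen) in a conductor-like polarizable continuum model of water wherever nothing else is named, with each barrier counted from the complex of the two partners; the geometries were optimised in that medium too. On the orbital side, the gap from the HOMO of partner B to the LUMO of partner A, 6.1 eV, is smaller than the gap from the HOMO of partner A to the LUMO of partner B, 8.8 eV.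

What does it take to bend each partner into its saddle-point shape? In the calculation, the electronic distortion energy of partner B at B3LYP-D3(BJ)/ma-def2-SVP (with p functions on hydrogen) in a conductor-like polarizable continuum model of water, 7.3 kcal/mol, is smaller than that of partner A, 48.0 kcal/mol. Between the two bent partners stands an electronic interaction energy of -45.9 kcal/mol between the two distorted partners at the transition state at B3LYP-D3(BJ)/ma-def2-SVP (with p functions on hydrogen) in a conductor-like polarizable continuum model of water.

How high is the step itself? The calculation finds a 12.9 kcal/mol barrier at B3LYP-D3(BJ)/ma-def2-SVP (with p functions on hydrogen) in a conductor-like polarizable continuum model of water, in free energy (low modes after Grimme, 1 M), above the complex of the two partners. Where does it end? The step closes with a 5.3 kcal/mol reaction energy at B3LYP-D3(BJ)/ma-def2-SVP (with p functions on hydrogen) in a conductor-like polarizable continuum model of water, in free energy (low modes after Grimme, 1 M), between the minima at the two ends of the path.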